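Bonds first, read off `C1C[C:7](=[O+:1][O-:8])C1.Brc1ccc(C[OH:9])cc1>>Brc1ccc(C[O:9][C:7]2([O:1][OH:8])CCC2)cc1`: C7-O9 forms, O8-H9 forms, O9-H9 breaks. The step drawn here, read from left to right, is an addition of the O-H bond of a single water or alcohol molecule across a carbonyl oxide, computed in the gas phase.

The left side holds two separate molecules. The carbonyl oxide, `[O-:8][O+:1]=[C:7]1CCC1`, is built on a four-membered ring of carbons. One ring carbon, C7, has two methylene carbons as its ring neighbours, carries no hydrogen, and has a double bond to O1. O1 bears the formal plus charge and is bonded to O8, a terminal oxygen with the formal minus charge. The alcohol, `[OH:9]Cc1ccc(Br)cc1`, is a benzyl alcohol: a benzene ring with bromine on one carbon and, para to it, a methylene carbon carrying O9. O9 has two neighbours, that methylene carbon and H9.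

The right side is one molecule, `[OH:8][O:1][C:7]1([O:9]Cc2ccc(Br)cc2)CCC1`. The two partners share no bond on the left, and the link between C7 and O9 is what joins them here, with O9 now an ether oxygen between C7 and the benzylic methylene carbon. H9 passes from O9 to O8, so O8 ends a hydroperoxy group, with O1 between it and C7. C7-O1 drops to a single bond, and neither O1 nor O8 carries a formal charge any more. C7 has four single bonds on this side: two to its ring neighbours and two to oxygen, O1 and O9.

Both levels are run on one set of geometries, from B3LYP-D3(BJ)/def2-SVP; the energies are electronic, in the gas phase; reaction energies are differences between the separate, relaxed molecules of the two sides. The reaction energy of this step is -45.4 kcal/mol at B3LYP/def2-SVP, -52.5 kcal/mol at B3LYP-D3(BJ)/def2-SVP; the shift is -7.1 kcal/mol. Within the class, over 124 counted steps, the shift has a median of -4.9 kcal/mol, eight of ten from -6.9 kcal/mol to -2.9 kcal/mol; this step is among those counted and lies under that span. Given a further step of the class, the reaction energy at B3LYP-D3(BJ)/def2-SVP is estimated as the one at B3LYP/def2-SVP less 4.9 kcal/mol, usually to within 2.0 kcal/mol, as far as that span reaches from the median; such a margin covers the move from one level to the other and says nothing of the error left at the second. On this step: -45.4 kcal/mol less 4.9 kcal/mol gives -50.3 kcal/mol; at B3LYP-D3(BJ)/def2-SVP the calculation gives -52.5 kcal/mol; the two values lie 2.2 kcal/mol apart, outside the margin; without the median shift the two values lie 7.1 kcal/mol apart.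

How often such an estimate holds was counted on some computed cases of the class; for further cases it may hold less often.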